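Both sides of this step keep the para-fluorophenyl ring and the amide with its oxane ring. Here is the step: `[Au+:3]<-1(<-[C:6]2N(C)C(C)=C(C)N2C)<-[C:7](C)#[C:2]1c1cc(-c2ccc(F)cc2)cc(c1[NH2:1])NC(=[O:5])[C@@H]1CCCOC1>>[Au:3]([C:2]1c2c(c(NC(=[O:5])[C@H]3COCCC3)cc(-c3ccc(cc3)F)c2)[NH2+:1][C:7]=1C)<-[C:6]1N(C)C(C)=C(C)N1C`

In the starting complex Au3 holds a tetramethyl imidazolylidene carbene. The other partner on Au3 is the alkyne C2-C7, held side-on, with a methyl group on C7 and the aryl ring on C2. What happens here is the attack of an ortho heteroatom on an aryl alkyne bound to gold. N1 carries H1 and sits on the ring carbon between the one bearing the alkyne and the one bearing the amide, whose oxygen is O5. As the drawing has it, C7-N1 forms, and Au3-C7 breaks. The final drawing has an indole ring, with Au3 on C2, a methyl group on C7 and H1 still on N1. Behind both geometries and energies stands a neural network potential, OrbMol v2. The whole is a singly charged cation, taken without a counterion.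

The forecaster was given the structures, the type of step, the method and a remark on the start, but no number. The forecaster took the carbene for a strong donor that left the metal less electrophilic, yet judged the cationic centre still able to activate the alkyne, with its methyl groups too remote to get in the way. It pictured the alkyne held unsymmetrically, with gold already leaning toward C2, in the mistaken belief that the methyl-bearing C7 could better carry positive charge, when C2, conjugated with the aniline ring, is the better site for it. It judged N1 only moderately nucleophilic, its lone pair partly spread into the ring and the neighbouring amide taking a little further from it. The main cost seemed to lie in geometry, with the alkyne bending for ring closure and N1 pyramidalising out of conjugation, and that pointed to a moderate barrier. From that same moderate nucleophilicity it reasoned toward a saddle point fairly late in bond formation, with gold slipped almost fully onto C2. For the final form it weighed the new carbon-gold and carbon-nitrogen bonds against the lost aniline conjugation and the charge localised on nitrogen, and it counted on a hydrogen bond from H1 to O5 to give some energy back, which left a modest exothermicity.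

OrbMol v2 approximates ωB97M-V/def2-TZVPD, and a small network taught at that level on like steps corrected the electronic energies. The electronic energies hold no zero-point energy. The scale is gas-phase electronic energy, from the first minimum. The path crosses a 15.7 kcal/mol barrier. The path was traced from a single starting conformer. The guess for the barrier, 13.0 kcal/mol, turned out 2.7 kcal/mol too low. The second minimum sits 12.7 kcal/mol below the first. On end minus start the forecaster offered -6.0 kcal/mol, which is 6.7 kcal/mol too high.

Okay, now the atoms. C7-N1 is 2.37 Å at the top of the barrier and 1.50 Å in the final form. The guess of 2.00 Å for C7-N1 at the transition state ended up 0.37 Å too short. Au3-C7 goes from 2.25 Å in the starting form to 2.62 Å at the top of the barrier and to 3.05 Å in the final form. The guess for Au3-C7 at the saddle point, 2.70 Å, was 0.08 Å too long. At the top of the barrier Au3-C2 is 2.09 Å; it is 2.28 Å in the starting form and 2.05 Å in the final form. In the starting form the angle Au3-C2-C7 is 73°, at the top of the barrier 100°, in the final form 127°. C2-C7 stands at 1.25 Å at the top of the barrier, against 1.23 Å in the starting form and 1.34 Å in the final form. Au3-C6 moves from 2.03 Å through 2.04 Å at the top of the barrier to 2.06 Å. The angle C6-Au3-C2 is 175° at the top of the barrier and 180° in the final form. H1···O5 goes from 2.0 Å in the starting form to 1.9 Å at the top of the barrier and to 1.7 Å in the final form.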